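In `CC(C)(C)O[C:9]1=[CH:7][C:1](=O)[C@@H:8]1C>>CC(C)(C)O/[C:9](=[CH:8]/C)[CH:7]=[C:1]=O`, a tert-butoxy group sits through its oxygen on C9, a methyl group and a hydrogen sit on C8, and a carbonyl oxygen sits on C1. The step drawn here, read from left to right, is an electrocyclic ring opening of a cyclobutenone to a vinylketene. The molecule on the left is built on a four-membered carbon ring. Going round it, C1 is joined to C7, C7 to C9 by the ring's double bond, C9 to C8, and C8 back to C1. C7 carries one hydrogen, and C8 is a stereocentre, with four different partners. The molecule on the right has no ring: it is an open chain running C8, C9, C7, C1, with the methyl group at the C8 end and the oxygen at the C1 end. C1-C8 breaks. No pair of atoms is newly joined on the product side; the new double bonds stand between atoms that were already neighbours. C1-C7 rises to a double bond, which gives C1 two double bonds, one to C7 and one to its oxygen: that is the ketene end of the product. C7-C9 drops to a single bond. C8-C9 rises to a double bond, and C8 stops being a stereocentre, as an alkene carbon with three partners. By reaction energy is meant the difference between the reactant and the product, each at its lowest located minimum; both levels are run on one set of geometries, from B3LYP-D3(BJ)/def2-SVP; all energies are electronic energies in the gas phase. At B3LYP-D3(BJ)/def2-SVP this step's reaction energy is 6.8 kcal/mol; at ωB97M-V/def2-TZVP it is 8.9 kcal/mol, a shift of +2.1 kcal/mol. In this class, with 919 steps counted, the median shift is +2.6 kcal/mol, with eight of ten between +1.2 kcal/mol and +4.1 kcal/mol; among those counted, this step lies inside that span. On a further step of the class, its reaction energy at B3LYP-D3(BJ)/def2-SVP plus 2.6 kcal/mol stands for the one at ωB97M-V/def2-TZVP, allowing 1.5 kcal/mol, as far as that span reaches from the median; that margin is on the change of level alone. Applied to this step, the rule turns 6.8 kcal/mol into 9.4 kcal/mol (plus 2.6 kcal/mol), against 8.9 kcal/mol at ωB97M-V/def2-TZVP, a gap of 0.5 kcal/mol, inside the margin.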